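`C[C:3](=[CH2:4])[O:1][CH2:6][C:8]#[C:9]c1ccc(Br)cc1`

A: Take the left side of the drawing. O1 carries two carbons. C3 bears a methyl group and a double bond to the methylene end C4. C6 is a methylene group joined to the alkyne carbon C8, and the alkyne's other carbon, C9, bears a benzene ring with a bromine atom para to the attachment point.

B: And the step as drawn?

A: Here it is: `C[C:3](=[CH2:4])[O:1][CH2:6][C:8]#[C:9]c1ccc(Br)cc1>>C[C:3]([CH2:4][C:9](c1ccc(Br)cc1)=[C:8]=[CH2:6])=[O:1]`

B: Which bonds change?

A: C4-C9 forms and O1-C6 breaks. C3-O1 rises to a double bond, C4-C3 drops to a single bond, C8-C9 drops from a triple to a double bond, and C6-C8 gains double-bond character. The right side has a ketone at C3 and an allene running from C6 through C8 to C9, with the bromophenyl group still on C9.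

A: The step drawn here, read from left to right, is a propargyl Claisen-type [3,3]-sigmatropic rearrangement to an allene.

B: What does the saddle point look like, and where was its geometry found?

A: At the saddle point the reacting atoms form a ring of six atoms: O1, C3, C4, C9, C8 and C6. The saddle point and the minima on both sides were optimised at B3LYP-D3(BJ)/def2-SVP, and every other level is a single point on those geometries.

B: Then two questions are open. How high is this barrier, and how far does the number differ from level to level?

A: Unless something else is named, barriers are counted from the reactant at its lowest located minimum and given in electronic energy, in the gas phase, at B3LYP-D3(BJ)/def2-SVP.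

B: What does PBE0-D3(BJ)/def2-SVP do to it?

A: With B3LYP-D3(BJ)/def2-SVP as the reference, PBE0-D3(BJ)/def2-SVP//B3LYP-D3(BJ)/def2-SVP gives a barrier, counted from the reactant at its lowest located minimum, that is 1.7 kcal/mol higher, in electronic energy in the gas phase.

B: And ωB97X-D/def2-SVP?

A: With B3LYP-D3(BJ)/def2-SVP as the reference, ωB97X-D/def2-SVP//B3LYP-D3(BJ)/def2-SVP gives a barrier, counted from the reactant at its lowest located minimum, that is 5.9 kcal/mol higher, in electronic energy in the gas phase.

B: Keep that functional and change the basis set to ωB97X-D/def2-TZVP?

A: With B3LYP-D3(BJ)/def2-SVP as the reference, ωB97X-D/def2-TZVP//B3LYP-D3(BJ)/def2-SVP gives a barrier, counted from the reactant at its lowest located minimum, that is 5.4 kcal/mol higher, in electronic energy in the gas phase.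

B: Now the barriers themselves, in the same order.

A: The barrier in electronic energy above the reactant at its lowest located minimum in the gas phase, always with the saddle point and the minima on both sides as optimised at B3LYP-D3(BJ)/def2-SVP, comes to 28.2 kcal/mol at B3LYP-D3(BJ)/def2-SVP, 29.9 kcal/mol at PBE0-D3(BJ)/def2-SVP, 34.1 kcal/mol at ωB97X-D/def2-SVP and 33.6 kcal/mol at ωB97X-D/def2-TZVP.

B: What about the energy between the two ends of the step?

A: The calculation finds a reaction energy of -24.6 kcal/mol at B3LYP-D3(BJ)/def2-SVP in the gas phase, in electronic energy, between the reactant and the product, each at its lowest located minimum. Next comes a reaction energy of -25.6 kcal/mol at PBE0-D3(BJ)/def2-SVP//B3LYP-D3(BJ)/def2-SVP in the gas phase, in electronic energy, between the reactant and the product, each at its lowest located minimum. Then there is a reaction energy of -25.4 kcal/mol at ωB97X-D/def2-SVP//B3LYP-D3(BJ)/def2-SVP in the gas phase, in electronic energy, between the reactant and the product, each at its lowest located minimum. The final level gives a reaction energy of -24.2 kcal/mol at ωB97X-D/def2-TZVP//B3LYP-D3(BJ)/def2-SVP in the gas phase, in electronic energy, between the reactant and the product, each at its lowest located minimum.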